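The bonds to make and break can be read straight off the drawing `O=[N+]([O-])c1ccc([C:4](=[O:5])/[CH:3]=[C:2](/C(F)(F)F)[O:1][SiH3:8])cc1>>O=[N+]([O-])c1ccc(/[C:4]([O:5][SiH3:8])=[CH:3]/[C:2](C(F)(F)F)=[O:1])cc1`: O5-Si8 forms and O1-Si8 breaks. As drawn, from left to right, this step is a 1,5-shift of a silyl group between the two oxygens of a silyl enol ether of a 1,3-dicarbonyl compound. The silyl group starts on O1, the oxygen on C2, and C2 also carries the trifluoromethyl group. It ends on O5, the oxygen on C4, and C4 carries the nitrophenyl ring. The carbon chain has to reorganise with it: C2-O1 rises to a double bond, C3-C2 drops to a single bond, C4-C3 rises to a double bond, and O5-C4 drops to a single bond.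

How high is the saddle point between these two structures? And when somebody hands me "the barrier", which number is that: which kind of energy, counted from where?

Energies are given in electronic energy at ωB97M-V/def2-TZVP//B3LYP-D3(BJ)/def2-SVP in the gas phase, unless something else is named, and a barrier is counted from the reactant at its lowest located minimum. For this silyl transfer the calculation gives a barrier of 7.2 kcal/mol in electronic energy above the reactant at its lowest located minimum at ωB97M-V/def2-TZVP//B3LYP-D3(BJ)/def2-SVP in the gas phase. That is the bare electronic number, and I want to walk through the other kinds one at a time. With zero-point energy in the count, the saddle point stands at a barrier of 7.0 kcal/mol in electronic energy with zero-point energy above the reactant at its lowest located minimum at ωB97M-V/def2-TZVP//B3LYP-D3(BJ)/def2-SVP in the gas phase. As an enthalpy, the same saddle point comes out with a barrier of 6.5 kcal/mol in enthalpy above the reactant at its lowest located minimum at ωB97M-V/def2-TZVP//B3LYP-D3(BJ)/def2-SVP in the gas phase. Free energy is the next kind, and there we find a barrier of 8.0 kcal/mol in free energy (harmonic, 1 atm) above the reactant at its lowest located minimum at ωB97M-V/def2-TZVP//B3LYP-D3(BJ)/def2-SVP in the gas phase.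

The soft vibrations can be handled in another way. The treatment of low modes after Grimme gives each vibration an entropy between that of a harmonic oscillator and that of a free rotor, nearer the rotor the softer the vibration, while zero-point energy and enthalpy stay harmonic. Handled that way, the saddle point carries a barrier of 7.6 kcal/mol in free energy (low modes after Grimme, 1 atm) above the reactant at its lowest located minimum at ωB97M-V/def2-TZVP//B3LYP-D3(BJ)/def2-SVP in the gas phase.

Next comes the standard state. The harmonic treatment then has a barrier of 8.0 kcal/mol in free energy (harmonic, 1 M) above the reactant at its lowest located minimum at ωB97M-V/def2-TZVP//B3LYP-D3(BJ)/def2-SVP in the gas phase. The Grimme treatment has a barrier of 7.6 kcal/mol in free energy (low modes after Grimme, 1 M) above the reactant at its lowest located minimum at ωB97M-V/def2-TZVP//B3LYP-D3(BJ)/def2-SVP in the gas phase.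

That leaves the question of where the count starts. Only one molecule takes part in the drawing, so there are no two partners to keep apart. The path still has a starting point of its own, the minimum at its reactant end. Counted from there, the computed climb is a barrier of 7.2 kcal/mol in electronic energy above the minimum at the reactant end of the path at ωB97M-V/def2-TZVP//B3LYP-D3(BJ)/def2-SVP in the gas phase.

Now for where the step leads. The step has a reaction energy in electronic energy between the minima at the two ends of the path at ωB97M-V/def2-TZVP//B3LYP-D3(BJ)/def2-SVP in the gas phase that comes to 1.3 kcal/mol. The geometry level gives a reaction energy in electronic energy between the minima at the two ends of the path at B3LYP-D3(BJ)/def2-SVP in the gas phase that comes to 0.8 kcal/mol.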